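Let us begin with what stands on the board. We draw the trifluoromethyl case as `FC(F)(F)c1c[n:9][c:6]([N:5]=[N+:7]=[N-:8])s1>>FC(F)(F)c1c[n:9]2[n:8][n:7][n:5][c:6]2s1`, and beside it the fluoro azide `[N-:8]=[N+:7]=[N:5][c:6]1[n:9]cc(F)s1`, which closes to `Fc1c[n:9]2[n:8][n:7][n:5][c:6]2s1`. Reading the labels around the ring, the azide chain N5, N7, N8 hangs on C6, and C6 is bonded to the ring nitrogen N9 and to sulfur. The other neighbour of N9 is a ring carbon that bears only hydrogen, and the varied group sits on the next carbon along, the one bonded to sulfur. The group stands on no atom that gains or loses a bond, and its carbon is next to none of them either: that carbon lies two ring bonds from N9. One new bond is drawn: N9-N8 forms, joining the end of the azide chain to the ring nitrogen. The product carries a second five-membered ring, fused to the first.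

What should such a distant change do? The forecaster reasoned that the barrier would depend on how readily N9 gives its lone pair to N8. It argued that both groups would pull electron density from the ring by induction. The forecaster thought that the fluoro group would partly offset this pull by donating lone-pair density into the ring. It expected the trifluoromethyl group to drain the ring nitrogen more effectively. The forecaster concluded that the fluoro member would have the lower barrier. The forecaster guessed a value for the gap as well.

What follows is electronic energy at ωB97M-V/def2-TZVP on geometries from B3LYP-D3(BJ)/def2-SVP in the gas phase wherever nothing else is named, with each barrier counted from the reactant at its lowest located minimum. On the direction of the effect, the blind forecast that the fluoro member would have the lower barrier holds: the barrier in electronic energy above the reactant at its lowest located minimum at ωB97M-V/def2-TZVP//B3LYP-D3(BJ)/def2-SVP in the gas phase for the trifluoromethyl member, 23.0 kcal/mol, is higher than that for the fluoro member, 21.6 kcal/mol. The blind forecast of 1.5 kcal/mol for the gap by which the fluoro member would lie below the other, both barriers taken in electronic energy above the reactant at its lowest located minimum at ωB97M-V/def2-TZVP//B3LYP-D3(BJ)/def2-SVP in the gas phase, came out 0.1 kcal/mol too large, which counts as a hit. Going from one member to the other in the calculation, the barrier in electronic energy above the reactant at its lowest located minimum at ωB97M-V/def2-TZVP//B3LYP-D3(BJ)/def2-SVP in the gas phase of the trifluoromethyl member lies 1.4 kcal/mol above that of the fluoro member.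

Now we turn to the saddle point of each member and keep the one change in mind. The group stands on the ring that carries N9. The bond to ask about is N9-N8, with the charges at its two ends. How far apart are those two atoms at the top of the barrier, and what charge does each carry? Charges are IAO charges and bond orders are Wiberg bond orders in the IAO basis, at B3LYP-D3(BJ)/def2-SVP. For the two members, the two members are about the same in the N9-N8 distance, the charge on N9 and the charge on N8, all at the transition state.

We turn next to where each saddle point sits on the path, taking the members in the order we drew them. The transition state of the trifluoromethyl member is central, and the transition state of the fluoro member is early.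

Then we look to the close of the path, where the fused ring stands in both drawings. At the end of the step, the reaction energy in electronic energy between the separate, relaxed molecules of the two sides at ωB97M-V/def2-TZVP//B3LYP-D3(BJ)/def2-SVP in the gas phase for the fluoro member, -0.6 kcal/mol, is lower than that for the trifluoromethyl member, 1.8 kcal/mol.

We finish with one more pair of barriers on the board: the barrier in electronic energy above the reactant at its lowest located minimum at B3LYP-D3(BJ)/def2-SVP in the gas phase for the fluoro member, 23.9 kcal/mol, is lower than that for the trifluoromethyl member, 25.1 kcal/mol.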